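How does this small ring ketone come open, and how much energy does that take?

That is a good question to take slowly, and the drawing comes first: `CC(C)[C@@:5]1(C)[CH:4]=[CH:7][C:2]1=O>>CC(C)/[C:5](C)=[CH:4]/[CH:7]=[C:2]=O`. The molecule on the left holds a ring of four carbon atoms, with one carbonyl oxygen outside the ring. C5 carries a methyl group and an isopropyl group, and its two ring neighbours are C4 and C2. C2 is the carbonyl carbon, and it sits next to C7. C7 and C4 each carry one hydrogen and are joined by the ring's double bond.

Now compare the right side, atom by atom, and check each line against the drawing for yourself. The ring is gone, and the methyl and isopropyl groups are still on C5. The atoms now form an open chain: C5 is joined to C4, C4 to C7, C7 to C2, and C2 to its oxygen. C2-C5 breaks. C4-C5 rises to a double bond. C7-C4 drops to a single bond. C2-C7 rises to a double bond, so C2 holds two double bonds on the right, one to C7 and one to its oxygen.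

As drawn, from left to right, this step is an electrocyclic ring opening of a cyclobutenone to a vinylketene.

Two conventions will help you read what comes next. The level is B3LYP-D3(BJ)/def2-SVP in the gas phase and the energies are given in electronic energy, unless something else is named; a barrier is counted from the minimum at the reactant end of the path. Bond orders are Wiberg bond orders in the IAO basis and charges are IAO charges. The path runs in one stage.

The bond to look at on the way is C2-C5. 4% of the way along the stretch of the path in which the bonds change the electronic energy at B3LYP-D3(BJ)/def2-SVP in the gas phase lies 7.8 kcal/mol above the minimum at the reactant end of the path; C2-C5 measures 1.68 Å (bond order 0.84).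

Where does the transition state lie? The transition state comes at 61% of the stretch of the path in which the bonds change. By what point has C2-C5 made half of its change? C2-C5 has made half of its change by 55% of that stretch. Is the transition state early or late, then? Early or late is judged here by the bond order: the breaking bond has come 59% of its way at the transition state (early under 40%, late over 60%), which makes it central; the place on the way, in per cent of the stretch, is a second measure.

How high is the barrier? The calculation gives a barrier above the minimum at the reactant end of the path, in electronic energy at B3LYP-D3(BJ)/def2-SVP in the gas phase that comes to 27.4 kcal/mol; beside it stands a barrier above the minimum at the reactant end of the path, in electronic energy at ωB97M-V/def2-TZVP//B3LYP-D3(BJ)/def2-SVP in the gas phase that comes to 31.4 kcal/mol.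

What does C2-C5 look like at the top of the climb? 61% of the way along the stretch of the path in which the bonds change the electronic energy at B3LYP-D3(BJ)/def2-SVP in the gas phase lies 27.4 kcal/mol above the minimum at the reactant end of the path; C2-C5 measures 2.12 Å (bond order 0.40). At 61% of that stretch the path is not yet at its end: the energy there lies 32.9 kcal/mol above the minimum at the product end of the path. The step has a reaction energy of -5.5 kcal/mol between the minima at the two ends of the path, in electronic energy at B3LYP-D3(BJ)/def2-SVP in the gas phase.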